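Start with what sits on the reacting carbons. The diene `F/[CH:2]=[CH:4]/[CH:5]=[CH2:7]` carries a fluorine on C2, one of its two ends; the other end, C7, is a plain methylene, and the inner carbons C4 and C5 bear only hydrogen. The alkene partner `CN(C)C(=O)[CH:6]=[CH2:8]` has the dimethylamide group on C6, and C8 is its unsubstituted methylene end.

To reach the cyclohexene `CN(C)C(=O)[C@H:6]1[CH2:7][CH:5]=[CH:4][C@@H:2](F)[CH2:8]1`, two new bonds are needed: C7-C6 forms and C2-C8 forms. This joins the bare end of the diene to the carbon that bears the amide, and the fluorinated end to the methylene of the alkene. Within the diene, C7-C5 drops to a single bond, C4-C2 drops to a single bond, and C5-C4 rises to a double bond. In the alkene, C6-C8 drops to a single bond. At the saddle point the reacting atoms form a ring of six atoms, the diene is s-cis and the approach is endo.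

How high is the barrier for this step, and how does the number depend on the level at which it is evaluated? The geometries of the saddle point and of the minima on both sides were optimised at B3LYP-D3(BJ)/def2-SVP, and every other level is a single point on those geometries. For the energies, the level is B3LYP-D3(BJ)/def2-SVP in the gas phase and the energies are given in electronic energy, unless something else is named; a barrier is counted from the separated molecules.

The shifts come before the barriers themselves. With the basis set exchanged, the calculation finds that in electronic energy in the gas phase, the change from B3LYP-D3(BJ)/def2-SVP to B3LYP-D3(BJ)/6-31G(d)//B3LYP-D3(BJ)/def2-SVP moves the barrier, counted from the separated molecules, by 0.0 kcal/mol, which counts as about the same. For the remaining level, in electronic energy in the gas phase, the change from B3LYP-D3(BJ)/def2-SVP to M06-2X/6-31G(d)//B3LYP-D3(BJ)/def2-SVP raises the barrier, counted from the separated molecules, by 2.2 kcal/mol.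

What are the barriers themselves, in that order of levels? On the geometries optimised at B3LYP-D3(BJ)/def2-SVP, the saddle point's and those of the minima on both sides, the barrier in electronic energy above the separated molecules in the gas phase comes to 10.2 kcal/mol at B3LYP-D3(BJ)/def2-SVP, 10.3 kcal/mol at B3LYP-D3(BJ)/6-31G(d) and 12.5 kcal/mol at M06-2X/6-31G(d).

What does each of these levels give for the energy of the whole step? At the geometry's own level the ring closure has a reaction energy of -46.8 kcal/mol in electronic energy between the separate, relaxed molecules of the two sides at B3LYP-D3(BJ)/def2-SVP in the gas phase. Next stands a reaction energy of -47.1 kcal/mol in electronic energy between the separate, relaxed molecules of the two sides at B3LYP-D3(BJ)/6-31G(d)//B3LYP-D3(BJ)/def2-SVP in the gas phase. The third evaluation yields a reaction energy of -52.6 kcal/mol in electronic energy between the separate, relaxed molecules of the two sides at M06-2X/6-31G(d)//B3LYP-D3(BJ)/def2-SVP in the gas phase.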